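On seeing `[C@@H]12[C@@H](C(C=C(NC(=O)c3c(OC[CH:9]=[CH2:7])cccc3)[C@@H]1O)=O)O2.[O-:6][N+:3]#[C:8]c1ccc(cc1)F>>O=C(c1ccccc1OC[C@@H:9]1[O:6][N:3]=[C:8]([CH2:7]1)c1ccc(cc1)F)NC1[C@@H]([C@H]2[C@H](O2)C(=O)C=1)O`, the forecaster thought of the allyl alkene and the nitrile oxide as the reacting parts, and it judged the rest of the substrate to be remote from them. The forecaster was given the structures, the bonds that change, the method and the questions, and no number. Read left to right, the step is a cycloaddition of a nitrile oxide to a terminal alkene.

C7 is the terminal methylene carbon of the alkene. C9 is its internal carbon, and it carries the methylene group attached to the aryl ether oxygen. C8 is the nitrile oxide carbon, and the fluorophenyl ring stands on it. The amide nitrogen links the benzoyl group to the ring that bears the epoxide and the hydroxyl group. C7-C8 and C9-O6 form. In the product C7-C9 is a single bond and C8-N3 a double bond. The product holds a new five-membered ring with one nitrogen and one oxygen.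

The forecaster judged the alkene to be unactivated and expected neither frontier interaction to be strongly favoured. It reasoned that the dipole would have to bend at its carbon and nitrogen, and it thought this distortion would be the main cost. It assumed that the amide and hydroxyl group would hold the dipole to the substrate through polar contacts. The forecaster expected some of these contacts to be lost at the transition state, and it reasoned that this loss would add to the barrier. It expected C7-C8 to be the shorter new bond at the saddle point since it would run to the unhindered terminal methylene. It expected C9-O6 to remain the longer bond since it would reach the substituted internal carbon, even though a carbon-oxygen bond should be intrinsically shorter.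

OrbMol v2 (a neural network potential) gave coordinates and energies. The potential imitates ωB97M-V with def2-TZVPD. Energies and geometries both carry a correction from a small network trained on similar steps at the potential's target DFT level. For the energies, barriers count from the complex of both partners, as gas-phase electronic energy. The calculation shows an activation barrier of 17.4 kcal/mol, and the blind forecast of 14.0 kcal/mol for the barrier ended up 3.4 kcal/mol too low. For the reaction as a whole, the computed figure is a -44.0 kcal/mol reaction energy from the first minimum to the last. Only one starting conformer and arrangement of the partners was followed.

The geometry comes next. GFN2-xTB yielded both the charges and the Wiberg bond orders. The two new bonds show C7-C8 with a bond order of 0.27 at the transition state and C9-O6 with a bond order of 0.19. The alkene and the nitrile oxide contribute C7-C9 with a bond order of 1.68, C8-N3 with a bond order of 2.07 and N3-O6 with a bond order of 1.34. On charge, the substrate has given up electron density at the transition state, and the fluorophenyl nitrile oxide has taken up electron density at the transition state. For scale, the computation returns C7-C8 at 1.51 Å in the path's last minimum and C9-O6 measuring 1.44 Å at the end of the path. The carbon-carbon bond appears as C7-C8 measuring 2.17 Å at the saddle, and the guess of 2.24 Å for C7-C8 lay 0.07 Å too long. On the oxygen side the optimised structure has a C9-O6 distance of 2.27 Å in the transition state, and the guess of 2.42 Å for C9-O6 lay 0.15 Å too long. Not drawn is a hydrogen bond at all three points, from a hydrogen on nitrogen to O6.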